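How high is the barrier for this step? The answer begins with the drawing, which shows a ketone beside an iridium hydride complex: `Clc1cncc(C[C:6](c2cccs2)=[O:7])c1.[IrH+:3]<-1<-2<-3<-45(<-[cH]6[cH]1[cH]2[cH-]4[cH]36)<-[NH2:1]CC[N:5]5S(=O)(=O)C>>Clc1cncc(C[C@H:6](c2cccs2)[OH:7])c1.[Ir+:3]<-1<-2<-3<-45([NH:1]CC[N:5]5S(=O)(C)=O)<-[cH]5[cH-]4[cH]1[cH]2[cH]53`

Coordinates and energies were computed with OrbMol v2 (a neural network potential). An arrow in the drawing shows a ligand atom that lends electrons to the metal, and arrows from neighbouring carbons stand together for one side-on hold. At the start Ir3 bears cyclopentadienyl and a mesylated ethylenediamine. The sulfonyl group of that ligand sits on N5, an ethylene bridge joins N5 to N1, and N1 carries H1 along with a second hydrogen. H3 is bonded directly to Ir3. In the partner, C6 is the carbonyl carbon, doubly bonded to O7. It carries a thiophene ring on one side and, on the other, a methylene group leading to a pyridine ring that bears chlorine.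

The change drawn is a transfer of two hydrogens, one from iridium and one from nitrogen, to a carbonyl group. In the drawing C6-H3 and O7-H1 form while Ir3-H3 and N1-H1 break. The end of the drawing therefore holds an alcohol, with O7 bearing the former H1. C6 now holds the former H3, O7, the thiophene ring and the methylene group, and the drawing gives this new stereocentre one definite configuration. On the metal side, Ir3 keeps its ring ligand and both nitrogens, and N1 keeps its second hydrogen.

The drawing leaves several matters open. What charge does the whole carry? The whole is neutral, as the charges drawn on the metal and on its ring cancel. Do the partners stand apart, or do they form a single unit? At the start and at the end the two drawn molecules lie together as one complex. How far have the hydrogens travelled at the transition state, and which way round do the partners meet?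

Take the geometry first, following the atoms through the three points. Ir3-H3 passes from 1.59 Å before the step to 2.05 Å at the saddle point, and before the step N1-H1 is 1.02 Å, at the saddle point 1.15 Å. At the saddle point the hydride lies nearer to carbon than to the metal but still bridges both, and the proton is on the move. The angle Ir3-H3-C6 measures 144° at the saddle point, and the angle N1-H1-O7 is 168° in the transition state. No length is given for O7-H1 at the transition state, where the method is less sure. C6-H3 runs from 1.20 Å at the transition state to 1.10 Å after the step, and after the step O7-H1 is 0.99 Å. Before the step O7-C6 is 1.22 Å, at the transition state 1.33 Å, after the step 1.41 Å. On the metal side, Ir3-N1 moves from 2.15 Å through 2.09 Å in the transition state to 1.98 Å, and Ir3-N5 is 2.11 Å before the step, 2.04 Å at the saddle point and 1.98 Å after the step.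

Now for the energies. OrbMol v2 was fitted to ωB97M-V/def2-TZVPD; a small network taught at that level on similar steps corrected its electronic energies. Electronic energies contain no zero-point energy, and a hydrogen moves in this step. Barriers count from the first minimum, in gas-phase electronic energy. The answer to the opening question is a climb of 21.0 kcal/mol to the saddle point. Just one starting arrangement and conformer of the partners was followed. The aromatic ring on C6 faces the ring ligand of Ir3, and the opposite arrangement was not computed. The second minimum sits 5.6 kcal/mol above the first, which leaves the profile with a return barrier of 15.4 kcal/mol.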